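`Brc1ccc([CH2:2][OH:4])cc1.COC[C:7](C)=[O:9]`

What happens to the barrier of this hydrogen transfer when the group on C2 is changed from 4-bromophenyl to difluoromethyl?

Let us begin with the drawing, and take the 4-bromophenyl member: `Brc1ccc([CH2:2][OH:4])cc1.COC[C:7](C)=[O:9]>>Brc1ccc([CH:2]=[O:4])cc1.COC[C@@H:7](C)[OH:9]`. The alcohol `[OH:4][CH2:2]c1ccc(Br)cc1` has its ring on C2, and C2 also carries O4 and H2, with H4 on O4. The ketone `COC[C:7](C)=[O:9]` offers C7 and O9, and it is the same molecule in both members. Two bonds break and two form: H2-C2 and O4-H4 break, H2-C7 and H4-O9 form. The other member, `FC(F)[CH2:2][OH:4].COC[C:7](C)=[O:9]>>FC(F)[CH:2]=[O:4].COC[C@H:7](C)[OH:9]`, starts from `[OH:4][CH2:2]C(F)F`. There the difluoromethyl group stands on C2 in place of the ring. The change sits directly on an atom that loses a bond, and the two fluorines sit on the carbon next to it.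

Here is what a forecaster would say from the structures alone. The forecaster pictured C2 growing positive in character as H2 left it. It expected the ring to share electron density with C2 through conjugation. It reasoned that the two fluorines would pull electron density away from C2. The forecaster concluded that the 4-bromophenyl member would have the lower barrier. It guessed the size of the gap between the two as well.

Unless something else is named, an energy here is an electronic energy at ωB97M-V/def2-TZVP on geometries from B3LYP-D3(BJ)/def2-SVP in the gas phase and a barrier is counted from the separated molecules. The blind forecast that the 4-bromophenyl member would have the lower barrier holds: the barrier in electronic energy above the separated molecules at ωB97M-V/def2-TZVP//B3LYP-D3(BJ)/def2-SVP in the gas phase for the difluoromethyl member, 32.8 kcal/mol, is higher than that for the 4-bromophenyl member, 24.8 kcal/mol. On the size of that gap, the blind forecast of 5.0 kcal/mol for the gap by which the 4-bromophenyl member would lie below the other, both barriers taken in electronic energy above the separated molecules at ωB97M-V/def2-TZVP//B3LYP-D3(BJ)/def2-SVP in the gas phase, came out 3.0 kcal/mol too small. Side by side, the barrier in electronic energy above the separated molecules at ωB97M-V/def2-TZVP//B3LYP-D3(BJ)/def2-SVP in the gas phase of the 4-bromophenyl member lies 8.0 kcal/mol below that of the difluoromethyl member.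

Now to the transition states, one bond at a time. Bond orders are Wiberg bond orders in the IAO basis, at B3LYP-D3(BJ)/def2-SVP. The group stands on C2. The bonds to ask about next are H2-C2 and H2-C7. The two members are about the same in the mean share of their change in bond order that the four forming and breaking bonds have made, the share of its change in bond order that H2-C7 has made, the share of its change in bond order that H2-C2 has made and the synchronicity, all at the transition state. At the transition state of the difluoromethyl member, H2-C2 and H2-C7 are about equally far along.

Then comes the other hydrogen, H4, between O4 and O9. The share of its change in bond order that O4-H4 has made at the transition state of the 4-bromophenyl member, 48%, is smaller than that at the transition state of the difluoromethyl member, 58%, and the share of its change in bond order that H4-O9 has made at the transition state of the 4-bromophenyl member, 49%, is smaller than that at the transition state of the difluoromethyl member, 58%. Looking inside each member, at the transition state of the difluoromethyl member, H4-O9 and O4-H4 are about equally far along, and H2-C7, H4-O9, H2-C2 and O4-H4 are about equally far along at the transition state of the 4-bromophenyl member. Along the path, the transition state is central in both members.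

At the end of the step, the reaction energy in electronic energy between the separate, relaxed molecules of the two sides at ωB97M-V/def2-TZVP//B3LYP-D3(BJ)/def2-SVP in the gas phase for the difluoromethyl member, 8.7 kcal/mol, is higher than that for the 4-bromophenyl member, -2.3 kcal/mol. Beside the gap from before stands one more pair of barriers: the barrier in electronic energy above the separated molecules at B3LYP-D3(BJ)/def2-SVP in the gas phase for the 4-bromophenyl member, 14.7 kcal/mol, is lower than that for the difluoromethyl member, 22.0 kcal/mol.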